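Let us begin with the groups around the reacting atoms in `C[C:7]#[N+:4][N-:1]/[C:3](C)=[N:2]/c1ccc(F)cc1>>C[c:7]1[n:4][n:1][c:3](C)[n:2]1-c1ccc(F)cc1`. On the left, C7 carries a methyl group and is triply bonded to N4, which bears the formal plus charge. N4 is bonded to N1, which bears the formal minus charge. N1 is joined to C3, and C3 carries a second methyl group and a double bond to N2. N2 carries the fluorophenyl ring.

Now we look across the arrow. The one new bond drawn is C7-N2, so the chain closes on itself. The product contains a five-membered ring of three nitrogen atoms and two carbon atoms. In that ring as drawn, C7-N4 drops from a triple to a double bond, N1-C3 rises to a double bond and C3-N2 drops to a single bond. The step drawn here, read from left to right, is a ring closure of an N-imidoyl nitrile imine to a 4H-1,2,4-triazole.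

So we have some questions for the board. How high is the saddle point on the way to that ring? From where do we count it? How does the number move when we change the level, and when we change the surroundings?

We settle the convention now: unless something else is named, an energy here is an electronic energy at ωB97M-V/def2-TZVP on geometries from B3LYP-D3(BJ)/def2-SVP in the gas phase, and a barrier is counted from the reactant at its lowest located minimum. For this closure, the calculation gives a barrier in electronic energy above the reactant at its lowest located minimum at ωB97M-V/def2-TZVP//B3LYP-D3(BJ)/def2-SVP in the gas phase that comes to 4.1 kcal/mol.

Next, the starting point of the count. One molecule stands on the left of the arrow, so there are no two partners to count from. The end of the path itself offers a starting point of its own. Counted that way, the closure has a barrier in electronic energy above the minimum at the reactant end of the path at ωB97M-V/def2-TZVP//B3LYP-D3(BJ)/def2-SVP in the gas phase that comes to 4.1 kcal/mol.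

Let us keep the geometries and change the level. In the calculation, the barrier in electronic energy above the reactant at its lowest located minimum in the gas phase, always with the saddle point and the minima on both sides as optimised at B3LYP-D3(BJ)/def2-SVP, comes to 5.2 kcal/mol at B3LYP-D3(BJ)/def2-SVP, 5.5 kcal/mol at B3LYP/6-31G(d), 4.7 kcal/mol at ωB97X-D/6-311+G(d,p) and 4.1 kcal/mol at ωB97M-V/def2-TZVP. Set against the level of the geometries themselves, going from B3LYP-D3(BJ)/def2-SVP to B3LYP/6-31G(d)//B3LYP-D3(BJ)/def2-SVP, in electronic energy in the gas phase, moves the barrier, counted from the reactant at its lowest located minimum, by 0.3 kcal/mol, which counts as about the same. For the other comparison on our board, going from B3LYP-D3(BJ)/def2-SVP to ωB97X-D/6-311+G(d,p)//B3LYP-D3(BJ)/def2-SVP, in electronic energy in the gas phase, moves the barrier, counted from the reactant at its lowest located minimum, by 0.5 kcal/mol, which counts as about the same.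

Last come the surroundings. Here, going from the gas phase to a conductor-like polarizable continuum model of toluene at B3LYP-D3(BJ)/def2-SVP, in electronic energy, moves the barrier, counted from the reactant at its lowest located minimum, by 0.4 kcal/mol, which counts as about the same, and going from the gas phase to the SMD (solvation model based on density) continuum model of toluene at B3LYP-D3(BJ)/def2-SVP, in electronic energy, moves the barrier, counted from the reactant at its lowest located minimum, by 0.6 kcal/mol, which counts as about the same. Turning to the second solvent, going from the gas phase to a conductor-like polarizable continuum model of acetonitrile at B3LYP-D3(BJ)/def2-SVP, in electronic energy, moves the barrier, counted from the reactant at its lowest located minimum, by 0.8 kcal/mol, which counts as about the same, and going from the gas phase to the SMD (solvation model based on density) continuum model of acetonitrile at B3LYP-D3(BJ)/def2-SVP, in electronic energy, moves the barrier, counted from the reactant at its lowest located minimum, by 1.0 kcal/mol, which counts as about the same.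

Where does the step lead us, then, once the ring has closed? The closure has a reaction energy in electronic energy between the minima at the two ends of the path at B3LYP-D3(BJ)/def2-SVP in the gas phase that comes to -51.6 kcal/mol. It also has a reaction energy in electronic energy between the minima at the two ends of the path at ωB97M-V/def2-TZVP//B3LYP-D3(BJ)/def2-SVP in the gas phase that comes to -58.9 kcal/mol.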